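`c1ccc([C:1]#[N+:5][S-:7])cc1.COC[C:6](C)=[CH2:4]`

How does this reaction change when the group on C6 goes from methoxy to methoxymethyl?

Let us take it slowly and begin with the bonds. The two to keep in view are C1-C4 and S7-C6, here in the methoxymethyl member: `c1ccc([C:1]#[N+:5][S-:7])cc1.COC[C:6](C)=[CH2:4]>>COC[C@@:6]1(C)[S:7][N:5]=[C:1](c2ccccc2)[CH2:4]1`. The methoxy member is drawn with the same labels: `c1ccc([C:1]#[N+:5][S-:7])cc1.CO[C:6](C)=[CH2:4]>>CO[C@@:6]1(C)[S:7][N:5]=[C:1](c2ccccc2)[CH2:4]1`. Both bonds form, and none breaks outright. As drawn, C1-N5 goes from a triple bond and drops to a double bond, while C4-C6 drops to a single bond.

Read the partners atom by atom. One brings the chain C1, N5 and S7, with a phenyl ring on C1. The other brings C4, a methylene end, and C6, which bears a methyl group and the group that varies. The chain and the two alkene carbons close a five-membered ring.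

Now look closely at the change. In the methoxy member, the oxygen of the group is bonded directly to C6. In the methoxymethyl member, a methylene carbon stands between that oxygen and C6. The variation sits right on a reacting atom: C6 is one end of the new bond S7-C6.

That leaves two open questions. Does the swap touch the barrier? And what does each transition state look like?

One convention for the energies: unless something else is named, barriers are counted from the separated molecules and given in electronic energy, in the gas phase, at ωB97M-V/def2-TZVP//B3LYP-D3(BJ)/def2-SVP. In the calculation, going from the methoxy member to the methoxymethyl member lowers the barrier in electronic energy above the separated molecules at ωB97M-V/def2-TZVP//B3LYP-D3(BJ)/def2-SVP in the gas phase by 1.5 kcal/mol, from 11.9 kcal/mol to 10.4 kcal/mol.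

For the transition states, note that the bond orders are of Wiberg's kind, in the IAO basis, at B3LYP-D3(BJ)/def2-SVP. As for their position on the path, the transition state is early in both members.

The group stands on C6. The bond to ask about now is S7-C6. How far has it come in each member? Here S7-C6 has made 18% of its change in bond order at the transition state of the methoxy member, and S7-C6 has made 23% of its change in bond order at the transition state of the methoxymethyl member.

Then comes the other new bond, C1-C4, whose end C4 is the neighbour of C6. The two members are about the same in the mean share of their change in bond order that the two forming bonds have made and the share of its change in bond order that C1-C4 has made, all at the transition state.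

How evenly do the two new bonds develop? For this pair, the synchronicity at the transition state of the methoxymethyl member, 0.89, is larger than that at the transition state of the methoxy member, 0.72.

Where does each reaction end, once the ring is closed? Comparing the products, the reaction energy in electronic energy between the separate, relaxed molecules of the two sides at ωB97M-V/def2-TZVP//B3LYP-D3(BJ)/def2-SVP in the gas phase for the methoxymethyl member, -53.2 kcal/mol, is lower than that for the methoxy member, -48.3 kcal/mol.

One question remains: how far does the barrier comparison hang on the method? From the method that supplied the geometries, the barrier in electronic energy above the separated molecules at B3LYP-D3(BJ)/def2-SVP in the gas phase for the methoxy member, 5.9 kcal/mol, and that for the methoxymethyl member, 5.4 kcal/mol, are about the same.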